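What barrier does this step have in two kinds of calculation on one set of geometries, where does it stand among steps of its class, and what allowance carries to a next step of that class? As drawn, `[H]/N=C\[CH:6]=[O:2].C1[CH2:7][CH:8]1[OH:9]>>[H]/N=C\[CH:6]([OH:2])[CH2:7]C[CH:8]=[O:9]` has an imine carbon right next to the aldehyde carbon C6, and a hydroxyl group, O9 with H9, on C8 of a three-membered ring. A class here gathers steps in which the same bonds change; in this step a carbon-carbon bond forms, a hydrogen-oxygen bond forms, a carbon-carbon bond breaks, a hydrogen-oxygen bond breaks, a carbon-oxygen single bond becomes a double bond and a carbon-oxygen double bond becomes a single bond; its fellow members are steps that start from two molecules, from a public data set, recomputed here. For the class it counts which bonds change and which of them share an atom, nothing else in the molecules; no member has more than 10 non-hydrogen atoms. One molecule is a two-carbon chain with an imine at one end and an aldehyde at the other, where O2 is doubly bonded to C6. The other is cyclopropanol, in which C7 is a ring methylene and one further methylene closes the ring on C8. The ring bond C8-C7 breaks and C7-C6 forms, which joins the methylene C7 to the aldehyde carbon. H9 passes from one oxygen to the other: O9-H9 breaks and H9-O2 forms. C8-O9 rises to a double bond, and C6-O2 drops to a single bond. At the saddle point the reacting atoms C6, O2, H9, O9, C8 and C7 form a ring of six atoms. The product is the open chain `[H]/N=C\[CH:6]([OH:2])[CH2:7]C[CH:8]=[O:9]`: C6 now bears the hydroxyl group of O2 and the former H9 as well as C7, and C8 is the carbon of a new aldehyde. Barriers from the separated molecules, in electronic energy, in the gas phase, on geometries optimised at B3LYP-D3(BJ)/def2-SVP. This step's barrier is 25.5 kcal/mol at B3LYP/def2-SVP and 19.9 kcal/mol at B3LYP-D3(BJ)/def2-SVP: it moves by -5.6 kcal/mol. The 119 steps of its class computed alike show -6.4 kcal/mol in the median for that change, eight of ten between -8.1 kcal/mol and -5.0 kcal/mol: this step lies inside that span. For a next step computed alike expect the barrier at B3LYP-D3(BJ)/def2-SVP within 1.7 kcal/mol of its barrier at B3LYP/def2-SVP plus the class's median: it held in eight of ten or more of these steps. Two distances for this step: 5.6 kcal/mol between its barriers at B3LYP/def2-SVP and at B3LYP-D3(BJ)/def2-SVP as they stand, 0.8 kcal/mol once the median is added (19.1 kcal/mol): the latter is within the allowance. The 119 steps counted include this step.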